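`c1ccc([C@H:5]([CH:7]=[CH2:6])[O:9][C:1]#[N:3])nc1`

Two bonds define this step: N3-C6 forms and O9-C5 breaks. In the reactant `c1ccc([C@H:5]([CH:7]=[CH2:6])[O:9][C:1]#[N:3])nc1` the carbon C5 carries a pyridyl ring, the vinyl group made of C7 and C6, and the oxygen O9 of a cyanate group, in which O9 is joined to C1 and C1 is triply bonded to N3. In the product `c1ccc(/[CH:5]=[CH:7]/[CH2:6][N:3]=[C:1]=[O:9])nc1` the same atoms are arranged as an isocyanate attached through N3 to the methylene carbon C6. The remaining changes can be read off the drawn structures. C1-O9 rises to a double bond. C5-C7 rises to a double bond. N3-C1 drops to a double bond, and C7-C6 drops to a single bond. The chain that runs from C6 through C7, C5, O9 and C1 to N3 holds all the atoms involved, and at the saddle point the reacting atoms form a ring of six atoms. The carbon skeleton and the pyridyl ring are untouched, and the new alkene between C5 and C7 is drawn with the trans arrangement.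

The saddle point and the minima on both sides of it were optimised at B3LYP-D3(BJ)/def2-SVP in the gas phase; every other level enters as a single point on those geometries. How high is the barrier of this rearrangement, and how far does the number depend on the level that is named with it? A convention comes before any energy: unless something else is named, an energy here is an electronic energy at B3LYP-D3(BJ)/def2-SVP in the gas phase, and a barrier is counted from the reactant at its lowest located minimum.

For the climb from the cyanate to the saddle point, the barrier in electronic energy above the reactant at its lowest located minimum in the gas phase, always with the saddle point and the minima on both sides as optimised at B3LYP-D3(BJ)/def2-SVP, comes to 9.4 kcal/mol at B3LYP-D3(BJ)/def2-SVP, 8.9 kcal/mol at B3LYP/6-31G(d), 16.7 kcal/mol at ωB97X-D/def2-SVP and 14.5 kcal/mol at ωB97X-D/def2-TZVP.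

How does the energy of the isocyanate stand against that of the cyanate? The geometry's own level yields a reaction energy in electronic energy between the separate, relaxed molecules of the two sides at B3LYP-D3(BJ)/def2-SVP in the gas phase that comes to -36.0 kcal/mol. The single points then supply a reaction energy in electronic energy between the separate, relaxed molecules of the two sides at B3LYP/6-31G(d)//B3LYP-D3(BJ)/def2-SVP in the gas phase that comes to -34.8 kcal/mol. Next comes a reaction energy in electronic energy between the separate, relaxed molecules of the two sides at ωB97X-D/def2-SVP//B3LYP-D3(BJ)/def2-SVP in the gas phase that comes to -36.3 kcal/mol. The last level in the series has a reaction energy in electronic energy between the separate, relaxed molecules of the two sides at ωB97X-D/def2-TZVP//B3LYP-D3(BJ)/def2-SVP in the gas phase that comes to -33.9 kcal/mol.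

What remains is the shift of the barrier against the geometry's own level, taken in the same order of levels. Set against B3LYP-D3(BJ)/def2-SVP, B3LYP/6-31G(d)//B3LYP-D3(BJ)/def2-SVP moves the barrier, counted from the reactant at its lowest located minimum, by 0.6 kcal/mol, which counts as about the same, both in electronic energy in the gas phase. Set against B3LYP-D3(BJ)/def2-SVP, ωB97X-D/def2-SVP//B3LYP-D3(BJ)/def2-SVP raises the barrier, counted from the reactant at its lowest located minimum, by 7.2 kcal/mol, both in electronic energy in the gas phase. Set against B3LYP-D3(BJ)/def2-SVP, ωB97X-D/def2-TZVP//B3LYP-D3(BJ)/def2-SVP raises the barrier, counted from the reactant at its lowest located minimum, by 5.0 kcal/mol, both in electronic energy in the gas phase.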